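`C[C:5](=O)[O:6]/[C:2](C)=[C:9](/[N+](=O)[O-])[C:7](C(F)(F)F)=[O:8]`

In the reactant, an acetyl group sits on O6, a methyl group on C2, a nitro group on C9 and a trifluoromethyl group on the ketone carbon C7: `C[C:5](=O)[O:6]/[C:2](C)=[C:9](/[N+](=O)[O-])[C:7](C(F)(F)F)=[O:8]>>C[C:5](=O)[O:8]/[C:7](C(F)(F)F)=[C:9](/[N+](=O)[O-])[C:2](C)=[O:6]`. As drawn, from left to right, this step is a 1,5-shift of an acyl group between the two oxygens of an enol ester of a 1,3-dicarbonyl compound. C5 is the carbonyl carbon of the acetyl group; it bears a methyl group and a carbonyl oxygen, and the ester oxygen O6 joins it to C2. C2 is the enol carbon: it carries O6 and its methyl group and is double-bonded to C9. C9 bears the nitro group, whose nitrogen has a formal positive charge and one of whose oxygens has a formal negative charge, and a single bond joins C9 to C7. C7 carries the trifluoromethyl group and a double bond to O8, which bears no acyl group in the reactant. O6 and O8 stand at the two ends of the five-atom chain O6, C2, C9, C7, O8, with C9 at its centre. Two bonds change at the acetyl group: O8-C5 forms and O6-C5 breaks, while C5 keeps its methyl group and its carbonyl oxygen. In the same step, C7-C9 rises to a double bond, C9-C2 drops to a single bond, C2-O6 rises to a double bond, and O8-C7 drops to a single bond. The product `C[C:5](=O)[O:8]/[C:7](=[C:9](\[C:2](C)=[O:6])[N+](=O)[O-])C(F)(F)F` is an enol ester at the other oxygen: O8 bears the acetyl group, C7 is the enol carbon with its trifluoromethyl group, and C2 is a ketone carbon with its methyl group. Barriers from the reactant at its lowest located minimum, in electronic energy, in the gas phase, on geometries optimised at B3LYP-D3(BJ)/def2-SVP. At B3LYP/def2-SVP this step's barrier is 11.7 kcal/mol, at B3LYP-D3(BJ)/def2-SVP 12.0 kcal/mol: a move by +0.3 kcal/mol. That move has a median of -0.1 kcal/mol in its class (160 steps computed alike) and runs from -1.7 kcal/mol to +0.3 kcal/mol in eight of ten: this step lies at the upper edge of that span. The class's median move, -0.1 kcal/mol, is small: what counts on a next step of this class computed alike is the allowance: the barrier at B3LYP/def2-SVP with the median added came within 1.6 kcal/mol of the barrier at B3LYP-D3(BJ)/def2-SVP in eight of ten or more of these steps. On this step itself 11.7 kcal/mol with the median added gives 11.6 kcal/mol, 0.4 kcal/mol from the 12.0 kcal/mol at B3LYP-D3(BJ)/def2-SVP: within that allowance.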